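Both drawings share the nitrone `C=CC[N+:1](=[CH2:2])[O-:7]`, with an allyl group on N1, O7 on N1 and C2 double-bonded to N1. The dimethoxyboryl member brings the alkene `COB(OC)[CH:9]=[CH2:6]`, and the dimethylcarbamoyl member brings the alkene `CN(C)C(=O)[CH:9]=[CH2:6]`. The dimethoxyboryl reaction as drawn is `C=CC[N+:1](=[CH2:2])[O-:7].COB(OC)[CH:9]=[CH2:6]>>C=CC[N:1]1[CH2:2][C@@H:9](B(OC)OC)[CH2:6][O:7]1`, and the other is `C=CC[N+:1](=[CH2:2])[O-:7].CN(C)C(=O)[CH:9]=[CH2:6]>>C=CC[N:1]1[CH2:2][C@H:9](C(=O)N(C)C)[CH2:6][O:7]1`. C2-C9 forms and O7-C6 forms. C2-N1 drops to a single bond, and so does C9-C6. In the product N1 is joined to C2 and O7, C2 to C9, C9 to C6 and C6 to O7, so a five-membered ring closes. The one change is the group on C9, and C9 is a carbon that gains a bond. C6 is a plain methylene end in both alkenes.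

From these structures the forecaster reasoned that a group pulling electron density out of the double bond should help the alkene meet the nitrone. The forecaster expected the dimethylcarbamoyl group to pull through its carbonyl, with the pull muted by the amide nitrogen pushing density back. It reasoned that the empty orbital on boron would stay an open acceptor despite the two methoxy oxygens. It thought that this orbital would lie close to the oxygen and nitrogen of the nitrone at the transition state and give a direct contact that the amide could not offer. The forecaster concluded that the dimethoxyboryl member would have the lower barrier by a clear gap.

The setting, unless another is named: electronic energy, ωB97M-V/def2-TZVP//B3LYP-D3(BJ)/def2-SVP, the gas phase, with a barrier measured from the separated molecules. The blind forecast that the dimethoxyboryl member would have the lower barrier does not hold: the barrier in electronic energy above the separated molecules at ωB97M-V/def2-TZVP//B3LYP-D3(BJ)/def2-SVP in the gas phase for the dimethoxyboryl member, 6.1 kcal/mol, is higher than that for the dimethylcarbamoyl member, 4.1 kcal/mol. On the size of the gap, the blind forecast of 1.5 kcal/mol for the gap by which the dimethoxyboryl member would lie below the other, both barriers taken in electronic energy above the separated molecules at ωB97M-V/def2-TZVP//B3LYP-D3(BJ)/def2-SVP in the gas phase, came out 3.5 kcal/mol too large. With the group on C9 swapped, the barrier in electronic energy above the separated molecules at ωB97M-V/def2-TZVP//B3LYP-D3(BJ)/def2-SVP in the gas phase of the dimethoxyboryl member lies 2.0 kcal/mol above that of the dimethylcarbamoyl member.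

Now the transition states. In both members the transition state is endo, and in the dimethylcarbamoyl member the amide carbonyl is s-cis to the reacting double bond beside it. The group stands on C9. The bond to ask about next is C2-C9, then O7-C6 at the other end of the alkene. Bond orders are Wiberg bond orders in the IAO basis, at B3LYP-D3(BJ)/def2-SVP. The two members are about the same in the C2-C9 distance, the O7-C6 distance, the mean share of their change in bond order that the two forming bonds have made and the synchronicity, all at the transition state.

At the product end of the step, the reaction energy in electronic energy between the separate, relaxed molecules of the two sides at ωB97M-V/def2-TZVP//B3LYP-D3(BJ)/def2-SVP in the gas phase for the dimethylcarbamoyl member, -36.7 kcal/mol, is lower than that for the dimethoxyboryl member, -34.0 kcal/mol. One more comparison comes from the geometry's own level: the barrier in electronic energy above the separated molecules at B3LYP-D3(BJ)/def2-SVP in the gas phase for the dimethylcarbamoyl member, -1.4 kcal/mol, is lower than that for the dimethoxyboryl member, 0.8 kcal/mol.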